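You asked: how high is the barrier of this step, and what exactly does "the barrier" mean when one saddle point carries several numbers?

Look first at the reacting atoms in `[CH:9]#[N+:2][S-:5].C[C:6](C)=[CH:1]c1cccnc1>>C[C:6]1(C)[S:5][N:2]=[CH:9][C@@H:1]1c1cccnc1`. C6 carries two methyl groups, and C1 carries a hydrogen and a pyridine ring. On the other partner, C9 carries a hydrogen and is triply bonded to N2, which carries the formal positive charge, and S5 carries the formal negative charge. Two bonds form, C9-C1 and S5-C6. C1-C6 drops to a single bond, and C9-N2, drawn triple on the left, is drawn double on the right. The product is a ring of five atoms.

As drawn, from left to right, this step is a 1,3-dipolar cycloaddition of a nitrile sulfide to an alkene.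

The forecaster thought this dipole among the more reactive ones. It expected the two methyl groups on C6 to impede the approach. It expected the pyridine ring to twist partly out of conjugation, which would raise the barrier. The forecaster reasoned that the small dipole with no substituent would keep the barrier in check. For the reaction energy, the forecaster reasoned that two pi bonds would be traded for two sigma bonds. It expected the high-energy dipole to become a ring with a carbon-nitrogen double bond, and it expected a downhill step. It expected the two methyl groups and the lost conjugation to trim the energy released.

Now we need a convention: barriers are counted from the separated molecules; unless something else is named they are given in electronic energy, in the gas phase, at ωB97M-V/def2-TZVP//B3LYP-D3(BJ)/def2-SVP. The calculation finds a barrier in electronic energy above the separated molecules at ωB97M-V/def2-TZVP//B3LYP-D3(BJ)/def2-SVP in the gas phase that comes to 10.0 kcal/mol. The blind forecast of 16.0 kcal/mol for the barrier in electronic energy above the separated molecules at ωB97M-V/def2-TZVP//B3LYP-D3(BJ)/def2-SVP in the gas phase lies 6.0 kcal/mol over the calculated value.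

That is the bare electronic figure, so let us walk through the other kinds of energy. The zero-point correction brings a barrier in electronic energy with zero-point energy above the separated molecules at ωB97M-V/def2-TZVP//B3LYP-D3(BJ)/def2-SVP in the gas phase that comes to 11.1 kcal/mol. Next on the way stands a barrier in enthalpy above the separated molecules at ωB97M-V/def2-TZVP//B3LYP-D3(BJ)/def2-SVP in the gas phase that comes to 10.4 kcal/mol. The step then shows a barrier in free energy (harmonic, 1 atm) above the separated molecules at ωB97M-V/def2-TZVP//B3LYP-D3(BJ)/def2-SVP in the gas phase that comes to 22.3 kcal/mol.

The treatment of low modes after Grimme gives each vibration an entropy between that of a harmonic oscillator and that of a free rotor, closer to the rotor the softer the vibration, while zero-point energy and enthalpy stay harmonic. With that treatment we reach a barrier in free energy (low modes after Grimme, 1 atm) above the separated molecules at ωB97M-V/def2-TZVP//B3LYP-D3(BJ)/def2-SVP in the gas phase that comes to 22.7 kcal/mol. Turning to the other standard state, the harmonic route offers a barrier in free energy (harmonic, 1 M) above the separated molecules at ωB97M-V/def2-TZVP//B3LYP-D3(BJ)/def2-SVP in the gas phase that comes to 20.4 kcal/mol. The Grimme route there offers a barrier in free energy (low modes after Grimme, 1 M) above the separated molecules at ωB97M-V/def2-TZVP//B3LYP-D3(BJ)/def2-SVP in the gas phase that comes to 20.8 kcal/mol.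

Now keep the structures and change the method alone. With the saddle point and the minima on both sides kept as optimised at B3LYP-D3(BJ)/def2-SVP, the barrier in electronic energy above the separated molecules in the gas phase comes to 5.2 kcal/mol at B3LYP-D3(BJ)/def2-SVP, 9.5 kcal/mol at M06-2X/6-311+G(d,p), 4.5 kcal/mol at PBE0-D3(BJ)/def2-SVP, 9.2 kcal/mol at ωB97X-D/def2-SVP and 10.0 kcal/mol at ωB97M-V/def2-TZVP. Measured against the level of the geometry, the shifts run as follows. In electronic energy in the gas phase, the change from B3LYP-D3(BJ)/def2-SVP to M06-2X/6-311+G(d,p)//B3LYP-D3(BJ)/def2-SVP raises the barrier, counted from the separated molecules, by 4.4 kcal/mol. In electronic energy in the gas phase, the change from B3LYP-D3(BJ)/def2-SVP to ωB97X-D/def2-SVP//B3LYP-D3(BJ)/def2-SVP raises the barrier, counted from the separated molecules, by 4.0 kcal/mol. In electronic energy in the gas phase, the change from B3LYP-D3(BJ)/def2-SVP to PBE0-D3(BJ)/def2-SVP//B3LYP-D3(BJ)/def2-SVP moves the barrier, counted from the separated molecules, by 0.7 kcal/mol, which counts as about the same.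

Continuum solvent comes last, one solvent at a time. Going from the gas phase to a conductor-like polarizable continuum model of toluene at B3LYP-D3(BJ)/def2-SVP, in electronic energy, raises the barrier, counted from the separated molecules, by 1.4 kcal/mol, and going from the gas phase to the SMD (solvation model based on density) continuum model of toluene at B3LYP-D3(BJ)/def2-SVP, in electronic energy, raises the barrier, counted from the separated molecules, by 2.4 kcal/mol. On to the second solvent: going from the gas phase to a conductor-like polarizable continuum model of acetonitrile at B3LYP-D3(BJ)/def2-SVP, in electronic energy, raises the barrier, counted from the separated molecules, by 2.8 kcal/mol, and going from the gas phase to the SMD (solvation model based on density) continuum model of acetonitrile at B3LYP-D3(BJ)/def2-SVP, in electronic energy, raises the barrier, counted from the separated molecules, by 3.3 kcal/mol.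

Finally, where does the step lead? The path has a reaction energy in electronic energy between the minima at the two ends of the path at ωB97M-V/def2-TZVP//B3LYP-D3(BJ)/def2-SVP in the gas phase that comes to -44.8 kcal/mol. It also has a reaction energy in electronic energy between the minima at the two ends of the path at B3LYP-D3(BJ)/def2-SVP in the gas phase that comes to -35.5 kcal/mol. The step has a reaction energy in electronic energy between the separate, relaxed molecules of the two sides at ωB97M-V/def2-TZVP//B3LYP-D3(BJ)/def2-SVP in the gas phase that comes to -51.8 kcal/mol. The blind forecast of -42.0 kcal/mol for the reaction energy in electronic energy between the separate, relaxed molecules of the two sides at ωB97M-V/def2-TZVP//B3LYP-D3(BJ)/def2-SVP in the gas phase lies 9.8 kcal/mol over the calculated value.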